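`[NH2-:8].C[N+:9](C)(C)[CH2:2]c1ccc(F)cc1`

From the drawing alone: C2 is a methylene carbon, and besides its two hydrogens it carries the para-fluorophenyl ring and N9. N9 is a quaternary nitrogen with three methyl groups and a formal positive charge. N8 is the nitrogen of the incoming anion, with two hydrogens and a formal negative charge. Written out, the step is `[NH2-:8].C[N+:9](C)(C)[CH2:2]c1ccc(F)cc1>>Fc1ccc([CH2:2][NH2:8])cc1.C[N:9](C)C`. On the left stand an anion and a cation; on the right stand two neutral molecules. N8-C2 forms and C2-N9 breaks. The step drawn here, read from left to right, is a bimolecular nucleophilic substitution at an onium salt by an anion.

The forecaster reasoned that an anion meeting a cation to give two neutral molecules should release a great deal of electrostatic energy. It reasoned that a polar continuum should stabilise the separated ions strongly, the small anion above all. That stabilisation should be largely lost in the neutral products. The forecaster concluded that the step should still run downhill. On the barrier, the forecaster thought that the pull between the charges should bring the ions together. It expected the desolvation of the anion on approach to cost something. The forecaster expected a powerful nucleophile, an excellent leaving group and an activated benzylic carbon to outweigh that cost.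

For the energies, here the level is ωB97M-V/def2-TZVP//B3LYP-D3(BJ)/ma-def2-SVP (with p functions on hydrogen) in a conductor-like polarizable continuum model of acetonitrile, energies are told in electronic energy and a barrier is measured from the separated molecules, save where something else is named; the geometries were optimised in that medium too. The step has to clear a 12.0 kcal/mol barrier above the separated molecules, in electronic energy at ωB97M-V/def2-TZVP//B3LYP-D3(BJ)/ma-def2-SVP (with p functions on hydrogen) in a conductor-like polarizable continuum model of acetonitrile. The blind forecast of 9.0 kcal/mol for the barrier in electronic energy above the separated molecules at ωB97M-V/def2-TZVP//B3LYP-D3(BJ)/ma-def2-SVP (with p functions on hydrogen) in a conductor-like polarizable continuum model of acetonitrile turned out 3.0 kcal/mol too low.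

Same saddle point, same separated molecules; now I go through the kinds of energy one at a time. With zero-point energy the calculation has an 11.5 kcal/mol barrier above the separated molecules, in electronic energy with zero-point energy at ωB97M-V/def2-TZVP//B3LYP-D3(BJ)/ma-def2-SVP (with p functions on hydrogen) in a conductor-like polarizable continuum model of acetonitrile. Enthalpy comes out as an 11.3 kcal/mol barrier above the separated molecules, in enthalpy at ωB97M-V/def2-TZVP//B3LYP-D3(BJ)/ma-def2-SVP (with p functions on hydrogen) in a conductor-like polarizable continuum model of acetonitrile.

Note to self: the next quantity is the one that enters the rate constant in transition-state theory. Here that quantity stands at a 19.9 kcal/mol barrier above the separated molecules, in free energy (harmonic, 1 atm) at ωB97M-V/def2-TZVP//B3LYP-D3(BJ)/ma-def2-SVP (with p functions on hydrogen) in a conductor-like polarizable continuum model of acetonitrile. The treatment of low modes enters next, and the figure becomes a 20.3 kcal/mol barrier above the separated molecules, in free energy (low modes after Grimme, 1 atm) at ωB97M-V/def2-TZVP//B3LYP-D3(BJ)/ma-def2-SVP (with p functions on hydrogen) in a conductor-like polarizable continuum model of acetonitrile. The standard state is the final switch, and the harmonic route gives an 18.0 kcal/mol barrier above the separated molecules, in free energy (harmonic, 1 M) at ωB97M-V/def2-TZVP//B3LYP-D3(BJ)/ma-def2-SVP (with p functions on hydrogen) in a conductor-like polarizable continuum model of acetonitrile. The low-mode route gives an 18.4 kcal/mol barrier above the separated molecules, in free energy (low modes after Grimme, 1 M) at ωB97M-V/def2-TZVP//B3LYP-D3(BJ)/ma-def2-SVP (with p functions on hydrogen) in a conductor-like polarizable continuum model of acetonitrile.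

All of that counts from the separated molecules. The other possible start is the complex that the two partners form. From there the calculation has a 17.1 kcal/mol barrier above the complex of the two partners, in electronic energy at ωB97M-V/def2-TZVP//B3LYP-D3(BJ)/ma-def2-SVP (with p functions on hydrogen) in a conductor-like polarizable continuum model of acetonitrile. The free-energy count from that complex stands at a 17.6 kcal/mol barrier above the complex of the two partners, in free energy (harmonic, 1 atm) at ωB97M-V/def2-TZVP//B3LYP-D3(BJ)/ma-def2-SVP (with p functions on hydrogen) in a conductor-like polarizable continuum model of acetonitrile. Its low-mode version is a 16.6 kcal/mol barrier above the complex of the two partners, in free energy (low modes after Grimme, 1 atm) at ωB97M-V/def2-TZVP//B3LYP-D3(BJ)/ma-def2-SVP (with p functions on hydrogen) in a conductor-like polarizable continuum model of acetonitrile.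

That leaves the distance between the two zeros. Counted from the complex of the two partners the barrier in electronic energy at B3LYP-D3(BJ)/ma-def2-SVP (with p functions on hydrogen) in a conductor-like polarizable continuum model of acetonitrile is 3.6 kcal/mol higher than counted from the separated molecules. One caution: in a basis of this size each partner borrows the other's basis functions once the two are close, which lowers the complex and the transition state by a few kcal/mol against the separated molecules (basis-set superposition).

Now where the step leads. The path shows a reaction energy of -46.3 kcal/mol between the minima at the two ends of the path, in electronic energy at ωB97M-V/def2-TZVP//B3LYP-D3(BJ)/ma-def2-SVP (with p functions on hydrogen) in a conductor-like polarizable continuum model of acetonitrile. The molecules show a reaction energy of -47.8 kcal/mol between the separate, relaxed molecules of the two sides, in electronic energy at ωB97M-V/def2-TZVP//B3LYP-D3(BJ)/ma-def2-SVP (with p functions on hydrogen) in a conductor-like polarizable continuum model of acetonitrile. The calculation gives a reaction energy of -42.5 kcal/mol between the minima at the two ends of the path, in electronic energy at B3LYP-D3(BJ)/ma-def2-SVP (with p functions on hydrogen) in a conductor-like polarizable continuum model of acetonitrile. The blind forecast of -50.0 kcal/mol for the reaction energy in electronic energy between the separate, relaxed molecules of the two sides at ωB97M-V/def2-TZVP//B3LYP-D3(BJ)/ma-def2-SVP (with p functions on hydrogen) in a conductor-like polarizable continuum model of acetonitrile turned out 2.2 kcal/mol too low.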